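Bonds to make and break in `N#C[C@H:3]1[C:4](=O)[CH:1]=[C:9]1c1ccccn1>>N#C/[CH:3]=[C:9](\c1ccccn1)[CH:1]=[C:4]=O`: C4-C3 breaks, C9-C3 rises to a double bond, C4-C1 rises to a double bond, and C1-C9 drops to a single bond. The step drawn here, read from left to right, is an electrocyclic ring opening of a cyclobutenone to a vinylketene.

Reactant first. As drawn it is a four-membered carbocycle, and going round the ring the atoms run C3, C4, C1, C9 and back to C3. C4 is the carbonyl carbon: it carries its oxygen by a double bond, and its two ring neighbours are C3 and C1. C3 is the saturated ring carbon, carrying one hydrogen and the cyano group, and it is drawn as a stereocentre. C1 carries one hydrogen and is joined to C9 by the double bond of the ring. C9 carries no hydrogen. It bears the pyridyl group, attached through the ring carbon next to the pyridine nitrogen, and it is bonded to C3 as well.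

Product next. The four carbons now form an open chain, running C3, C9, C1, C4. C4 stands at one end with two double bonds, one to C1 and one to its oxygen, and it bears nothing else. C3 stands at the other end as an alkene carbon with its hydrogen and the cyano group, and the stereocentre is gone. C9 is an alkene carbon bearing the pyridyl group, and C1 keeps its hydrogen between the two double bonds. The cyano group and the pyridine ring stay as drawn in the reactant. Reactant and product are isomers, with the same atoms on both sides.

Barriers from the minimum at the reactant end of the path, in electronic energy, in the gas phase, on geometries optimised at B3LYP-D3(BJ)/def2-SVP. At B3LYP/def2-SVP this step's barrier is 17.7 kcal/mol, at B3LYP-D3(BJ)/def2-SVP 17.0 kcal/mol: a move by -0.7 kcal/mol. Eight of ten of the 95 steps of its class computed alike show a move between -1.0 kcal/mol and -0.3 kcal/mol, with a median of -0.6 kcal/mol: this step lies inside that span. Add the class's median to a barrier at B3LYP/def2-SVP: in eight of ten or more of these steps the sum lay within 0.4 kcal/mol of the barrier at B3LYP-D3(BJ)/def2-SVP; on a next step of the class allow for as much. For this step the sum is 17.1 kcal/mol and the barrier at B3LYP-D3(BJ)/def2-SVP 17.0 kcal/mol: 0.1 kcal/mol apart, within the allowance; with nothing added the two barriers lie 0.7 kcal/mol apart; this step is itself among the 95 steps counted.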